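Question: how high is the barrier for the exchange `[F-:4].[CH3:9][F:6]>>[F:4][CH3:9].[F-:6]`, and what has to be named along with the figure?

Read the structures as drawn. C9 is a methyl carbon: it bears three hydrogens and the fluorine F6, and nothing else. The other reactant, `[F-]`, is the bare anion F4. In this step F4-C9 forms and C9-F6 breaks. The product side again holds `CF` and `[F-]`, so the two sides differ only in which fluorine sits on carbon.

The forecaster reasoned that identical molecules on both sides should leave no energy difference between them. For the climb, the forecaster argued that the carbon-fluorine bond is strong and that fluoride should be a poor leaving group. It reasoned that a methyl carbon with only hydrogens would offer no hindrance to the approach, and that no substituent could stabilise the saddle point. The forecaster thought that the polar medium would stabilise the free anion over a saddle point with its charge spread across two fluorines, so the climb was expected to be a demanding one.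

Now the convention of the energies: barriers are counted from the separated molecules; the geometries were optimised in that medium too; unless something else is named they are given in electronic energy, in a conductor-like polarizable continuum model of acetonitrile, at ωB97M-V/def2-TZVP//B3LYP-D3(BJ)/ma-def2-SVP (with p functions on hydrogen). For the balance of the two sides, the calculation finds a reaction energy in electronic energy between the separate, relaxed molecules of the two sides at ωB97M-V/def2-TZVP//B3LYP-D3(BJ)/ma-def2-SVP (with p functions on hydrogen) in a conductor-like polarizable continuum model of acetonitrile that comes to 0.0 kcal/mol. The blind forecast of 0.0 kcal/mol for the reaction energy in electronic energy between the separate, relaxed molecules of the two sides at ωB97M-V/def2-TZVP//B3LYP-D3(BJ)/ma-def2-SVP (with p functions on hydrogen) in a conductor-like polarizable continuum model of acetonitrile is exactly the calculated value and counts as a hit. The saddle point itself stands at a barrier in electronic energy above the separated molecules at ωB97M-V/def2-TZVP//B3LYP-D3(BJ)/ma-def2-SVP (with p functions on hydrogen) in a conductor-like polarizable continuum model of acetonitrile that comes to 17.9 kcal/mol. On the height of this climb, the blind forecast of 24.0 kcal/mol for the barrier in electronic energy above the separated molecules at ωB97M-V/def2-TZVP//B3LYP-D3(BJ)/ma-def2-SVP (with p functions on hydrogen) in a conductor-like polarizable continuum model of acetonitrile lies 6.1 kcal/mol over the calculated value.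

That figure belongs to one starting point of the count. The two partners also form a complex, and counting from it yields a barrier in electronic energy above the complex of the two partners at ωB97M-V/def2-TZVP//B3LYP-D3(BJ)/ma-def2-SVP (with p functions on hydrogen) in a conductor-like polarizable continuum model of acetonitrile that comes to 19.8 kcal/mol. At the level of the geometry, the barrier in electronic energy at B3LYP-D3(BJ)/ma-def2-SVP (with p functions on hydrogen) in a conductor-like polarizable continuum model of acetonitrile counted from the complex of the two partners and that counted from the separated molecules lie 0.5 kcal/mol apart, which counts as about the same. The depth of the complex is no sharp number here: in a double-zeta basis close partners borrow each other's basis functions, and that lowers both the complex and the transition state by a few kcal/mol against the separated molecules.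

What remains is the choice of level on fixed geometries: with the saddle point and the minima on both sides kept as optimised at B3LYP-D3(BJ)/ma-def2-SVP (with p functions on hydrogen), the barrier in electronic energy above the separated molecules in a conductor-like polarizable continuum model of acetonitrile comes to 20.3 kcal/mol at B3LYP-D3(BJ)/ma-def2-SVP (with p functions on hydrogen), 22.0 kcal/mol at M06-2X/def2-TZVP, 18.3 kcal/mol at PBE0-D3(BJ)/def2-TZVP and 17.9 kcal/mol at ωB97M-V/def2-TZVP.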